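The forecaster pictured a backside attack at the methyl carbon on seeing `c1cc([c:2]([O-:8])c(n1Cc1cc2c(oc1=O)cc(cc2)OC)CC)=O.[CH3:6][Br:4]>>CCc1[c:2](c(ccn1Cc1cc2c(oc1=O)cc(cc2)OC)=O)[O:8][CH3:6].[Br-:4]`. What happens here is a substitution of halide by an aryloxide.

The substrate carries its negative charge on O8, and O8 stands on ring carbon C2. C2 sits between the ring carbon with the ethyl group and the ring carbon with the carbonyl oxygen. In bromomethane C6 bears Br4. In the product O8 carries the methyl group and bromide stands alone.

The forecaster reasoned that O8 would be no bare alkoxide. It reasoned that the charge on O8 would be shared with the neighbouring carbonyl oxygen and across the ring, but it was mistaken about that carbonyl, which is cross-conjugated; resonance passes the charge from O8 to the ring carbon with the ethyl group instead. The forecaster judged the anion to be a soft, weakly basic oxygen donor. It expected such a spread-out oxygen anion to show a clear barrier with bromomethane. The forecaster reasoned that bromide would be a stable anion but that the oxide would be well stabilised too. It concluded that the driving force should be limited. From these points the forecaster guessed a figure for the barrier. It expected a roughly central transition state that might lean slightly toward the product. It expected C6-Br4 to stretch past its length in bromomethane. O8-C6 should stand beyond its final length in the product. The forecaster guessed a distance for each of the two bonds on that picture.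

Now the calculation. Both energies and geometries rest on OrbMol v2, a neural network potential. Counting starts at the two partners' complex, with gas-phase free energy (Grimme's treatment of low modes, 1 atm and 298 K), where nothing else is named.

How high is the climb? For this step the calculation returns a barrier that comes to 10.1 kcal/mol. The blind forecast of 14.0 kcal/mol for the barrier was 3.9 kcal/mol too high. A single starting conformer underlies the barrier.

Now the saddle point itself. GFN2-xTB gave charges and Wiberg bond orders. Its bonding shows O8-C6 with a bond order of 0.30 at the saddle point, beside C6-Br4 with a bond order of 0.58. These bond orders put the saddle point earlier than the forecaster expected. The ring side of the oxygen shows C2-O8 with a bond order of 1.30.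

The bond to bromine comes next. The reactant side shows C6-Br4 at 1.97 Å at the reactant end, and the saddle point shows C6-Br4 at 2.33 Å at the saddle point. The guess of 2.40 Å for C6-Br4 came out 0.07 Å too long.

Then the new bond on oxygen. The product side shows O8-C6 at 1.44 Å at the end of the path, and the saddle point shows O8-C6 at 2.06 Å at the transition state. The forecast of 2.00 Å for O8-C6 was 0.06 Å too short. The potential mimics ωB97M-V with def2-TZVPD.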